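The forecaster thought of a dipole with two unlike ends on seeing `O=C1CC[N+:4](=[CH2:8])[N-:6]1.c1ccc([C:2]#[CH:7])nc1>>O=C1CC[N:4]2[CH2:8][C:2](c3ccccn3)=[CH:7][N:6]12`. It reasoned that C8 would be the electrophilic end and N6 the nucleophilic end. Before that thought goes further, what exactly stands on the page? The step drawn here, read from left to right, is a 1,3-dipolar cycloaddition of an azomethine imine to an alkyne. Partner A is `[CH2:8]=[N+:4]1CCC(=O)[N-:6]1`, which bears N4, N6 and C8, and partner B is `[CH:7]#[C:2]c1ccccn1`, which bears C2 and C7. In partner A, C8 is a methylene carbon double-bonded to N4, which carries the formal positive charge. N6 carries the formal negative charge and sits in the ring between N4 and the carbonyl carbon. In partner B, C7 is the terminal carbon of the triple bond, and C2 carries the pyridine ring. The bonds C8-C2 and N6-C7 form, C8-N4 drops to a single bond, and C2-C7 drops to a double bond. The product carries a new five-membered ring fused to the old one.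

What should a reader of these structures alone look for? The forecaster reasoned that the pyridine ring would lower the empty orbital of the alkyne. It thought that C7 would become the more electrophilic alkyne carbon. The forecaster concluded that N6 would reach toward C7 more eagerly than C8 would reach toward C2. That should leave N6-C7 the shorter of the two distances at the transition state. How high should the climb be? The forecaster judged that a stabilized dipole and an alkyne not strongly activated would keep the barrier from being small. And where should the saddle point lie along the path? The forecaster reasoned that a strongly exothermic step would reach it before the product geometry. It argued that the conjugation of the pyridine ring and the height of the barrier would speak against a very early structure. The forecaster concluded that the transition state should be central.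

Those are expectations, and each needs its number. Now to the calculation. How many stages does the step have? The path runs in one stage. The saddle point carries a single imaginary frequency of 367i cm-1. What moves in that mode? Of the stretching of the two forming bonds in the imaginary mode, C8-C2 makes up 66%.

How long are the forming bonds at that point? The optimised structure has C8-C2 measuring 2.22 Å at the transition state. The forecast of 2.40 Å for C8-C2 is 0.18 Å longer than the calculated value. The same structure has N6-C7 measuring 2.22 Å. The forecast of 2.20 Å for N6-C7 is 0.02 Å shorter than the calculated value and counts as a hit. Against these stand C8-C2 measuring 1.52 Å at the product end of the path, with N6-C7 measuring 1.38 Å.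

What does a distance tell about the bonding itself? For that question, by bond order is meant the Wiberg bond order in the IAO basis, by charge the IAO charge, at B3LYP-D3(BJ)/def2-SVP. The bond order of C8-C2 at the transition state, 0.31, and that of N6-C7, 0.28, are about the same. The bonds already present in the partners have a bond order of 1.42 for C8-N4 at the transition state and a bond order of 2.45 for C2-C7. How much of the road is covered? C8-C2 has covered 31% of the way to its product bond order, and N6-C7 has covered 24% of the way to its product bond order. On average the two forming bonds stand at 27% of their change in bond order. The blind forecast that the transition state would be central does not hold: this is an early transition state.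

Which way has charge moved between the partners? Partner A has given up 0.06 e of charge at the transition state, and partner B has taken up 0.06 e of charge at the transition state. The orbitals belong beside that: the gap from the HOMO of partner B to the LUMO of partner A at B3LYP-D3(BJ)/def2-SVP, 5.2 eV, is larger than the gap from the HOMO of partner A to the LUMO of partner B at B3LYP-D3(BJ)/def2-SVP, 4.8 eV.

What remains is the energy, the quantity that can only be had from the calculation. For everything that comes now, the level is ωB97M-V/def2-TZVP//B3LYP-D3(BJ)/def2-SVP in the gas phase, the energies are given in electronic energy and a barrier is counted from the complex of the two partners, unless something else is named. What does it cost to bend each partner into its transition-state shape? The electronic distortion energy of partner A at B3LYP-D3(BJ)/def2-SVP in the gas phase, 10.9 kcal/mol, and that of partner B, 10.3 kcal/mol, are about the same. What comes back from the contact of the two? The calculation reports an electronic interaction energy of -19.1 kcal/mol between the two distorted partners at the transition state at B3LYP-D3(BJ)/def2-SVP in the gas phase. What separates the two ends of the path? Across the step lies a reaction energy of -53.6 kcal/mol at ωB97M-V/def2-TZVP//B3LYP-D3(BJ)/def2-SVP in the gas phase, in electronic energy, between the minima at the two ends of the path. How high is the saddle point itself? One figure is a barrier of 2.0 kcal/mol at B3LYP-D3(BJ)/def2-SVP in the gas phase, in electronic energy, above the separated molecules. Beside it stands a barrier of 16.2 kcal/mol at ωB97M-V/def2-TZVP//B3LYP-D3(BJ)/def2-SVP in the gas phase, in electronic energy, above the complex of the two partners. The blind forecast of 17.0 kcal/mol for the barrier in electronic energy above the complex of the two partners at ωB97M-V/def2-TZVP//B3LYP-D3(BJ)/def2-SVP in the gas phase lies 0.8 kcal/mol over the calculated value and counts as a hit.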